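`N#Cc1ccc([C@H:5]([O:3][CH:9]=[CH2:2])[CH:8]=[CH2:7])cc1>>N#Cc1ccc(/[CH:5]=[CH:8]\[CH2:7][CH2:2][CH:9]=[O:3])cc1` Of the bond between the ether oxygen and the benzylic carbon and the bond between the two terminal methylene carbons, which has come furthest at the transition state?

The starting material `N#Cc1ccc([C@H:5]([O:3][CH:9]=[CH2:2])[CH:8]=[CH2:7])cc1` is an ether: a vinyl group on oxygen, and on the other side a carbon that bears both a vinyl group and the cyanophenyl ring. The product `N#Cc1ccc(/[CH:5]=[CH:8]\[CH2:7][CH2:2][CH:9]=[O:3])cc1` is an aldehyde with a styrene-type double bond next to that ring. One bond forms, C2-C7, and one bond breaks, O3-C5.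

The Wiberg bond orders (IAO basis, at B3LYP-D3(BJ)/def2-SVP) of the bonds that change, each at the reactant end of the path, at the transition state and at the product end: C2-C7 0.00, 0.25, 0.99; O3-C5 0.93, 0.37, 0.00; C9-O3 1.07, 1.40, 1.94; C5-C8 1.00, 1.35, 1.89; C2-C9 1.87, 1.54, 0.99; C8-C7 1.97, 1.59, 1.02.

O3-C5 joins the ether oxygen to the benzylic carbon, and C2-C7 links the ends of the two vinyl groups; among the bonds that form or break the one furthest along at the transition state is O3-C5, which breaks, at 61% of its change in bond order; the one least far along is C2-C7, which forms, at 25%. A synchronicity of 1 would mean that the bonds that form or break (C2-C7 and O3-C5) have all gone through the same share of their change in bond order at the transition state; it is 0.59, and the bonds that only change their order are not counted in it.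

In e, and once more in the order reactant end of the path, transition state, product end, the labelled atoms bear these IAO charges, at B3LYP-D3(BJ)/def2-SVP: C2 -0.39, -0.33, -0.29; C9 0.06, 0.15, 0.27; O3 -0.34, -0.44, -0.37; C5 0.08, 0.01, -0.15; C8 -0.14, -0.17, -0.13; C7 -0.28, -0.22, -0.25.

O3 is the ether oxygen of the starting material and the aldehyde oxygen of the product, and on the way to the transition state O3 has become more negative by 0.10 e: the largest such shift among the labelled atoms. By the transition state about half of the shift in charge on the labelled atoms has taken place. The Wiberg orders of an atom's own changing bonds, summed at the reactant end of the path, then at the transition state, then at the product end: O3 (O3-C5 and C9-O3): 2.00, 1.77, 1.94, with its lowest value at the transition state.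

The reacting atoms close a boat-shaped ring of six atoms at the transition state, and for reaching it the calculation gives a barrier of 36.8 kcal/mol in electronic energy above the reactant at its lowest located minimum at ωB97M-V/def2-TZVP//B3LYP-D3(BJ)/def2-SVP in the gas phase.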